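How far along its path does the saddle point of this ring-forming step lie, and where does the step stand among others of its class?

Begin at the reactant end of the path, before any bond has started to change, and take the reaction as drawn: `NC(=O)[C:2](CCCC/[CH:5]=[CH:4]/[CH:9]=[CH2:7])=[CH2:3]>>NC(=O)[C@@:2]12CCCC[C@H:5]1[CH:4]=[CH:9][CH2:7][CH2:3]2`. As drawn, from left to right, this step is an intramolecular Diels-Alder reaction.

Now read the reactant, `[CH2:7]=[CH:9]/[CH:4]=[CH:5]/CCCC[C:2](=[CH2:3])C(N)=O`, atom by atom. One open chain holds both reacting units. At its left end stands C7, a terminal methylene carbon, double-bonded to C9. C9 is joined by a single bond to C4, and C4 is double-bonded to C5. These four carbons make up the diene. C9 and C4 each carry one hydrogen and no other group. C5 carries one hydrogen and the tether, a straight run of four methylene groups. That tether ends at C2, so it links two of the reacting atoms. C2 is double-bonded to C3, a second terminal methylene carbon, and these two atoms make up the dienophile. C2 also bears the primary amide group, attached through its carbonyl carbon, so the amide stands directly on a reacting atom.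

Next come the bonds that change. Two new bonds appear: C7-C3 forms, and C5-C2 forms. The C3-C2 double bond drops to a single bond. Within the diene, C7-C9 drops to a single bond, C4-C5 drops to a single bond, and C9-C4 rises to a double bond. The amide group and the four tether carbons keep their bonds as drawn.

The product, `NC(=O)[C@:2]12[CH2:3][CH2:7][CH:9]=[CH:4][C@@H:5]1CCCC2`, has two six-membered rings that share the C5-C2 bond. One ring consists of C2, C5 and the four tether carbons. The other consists of C2, C3, C7, C9, C4 and C5, and its one double bond lies between C9 and C4. C3 and C7 are now neighbouring methylene groups in that ring. C2 is a ring-fusion carbon bearing the amide group, and C5 is the other ring-fusion carbon, bearing a hydrogen.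

Counted from the minimum at the reactant end of the path, the energies are electronic, at B3LYP-D3(BJ)/def2-SVP in the gas phase; how far a bond has come is measured by the share made of its change in Wiberg bond order from end to end of the path. The barrier comes to 17.6 kcal/mol, the reaction energy to -31.8 kcal/mol. The saddle point has C7-C3 at 2.15 Å (bond order 0.42) and C5-C2 at 2.43 Å (bond order 0.26). There the two forming bonds have come 34% of their way on the mean; in its class, 166 steps computed alike, the median is 35% and eight of ten lie between 33% and 38%: this step lies at the lower edge of that span, within a point of its end. These steps split at their median reaction energy, -36.3 kcal/mol: the more downhill half has its saddle points at a median of 34%, the other half at 37%: in this class the bonds have come less far at the saddle points of the more downhill steps; this step is of the less downhill half. The 87 classes computed alike, cut in three by their median reaction energies: in the most downhill third (-107.9 kcal/mol to -31.5 kcal/mol) the classes' saddle points lie at a median of 27%, in the middle third at 39%, in the third at the uphill end (-9.5 kcal/mol to +39.7 kcal/mol) at 51%; this step's class, at -36.3 kcal/mol, is of the first third; for related steps textbooks know this direction, the more downhill the earlier the saddle point, as the Hammond postulate. Within 3 points of the median of this step's class: there lie eight of ten or more of its steps, and so much a next step of the class has to allow for; less far the more downhill that next step is.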